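The forecaster's first thought on seeing `C[C:5]#[N+:8][CH2-:3].C/[CH:1]=[CH:7]/OC(F)(F)F>>C[C:5]1=[N:8][CH2:3][C@H:7](OC(F)(F)F)[C@H:1]1C` was that the ylide on the left would add across the double bond on the right and close a five-membered ring. The step drawn here, read from left to right, is a 1,3-dipolar cycloaddition of a nitrile ylide to an alkene. Partner A is `[CH2-:3][N+:8]#[C:5]C`, which bears C3, C5 and N8, and partner B is `C/[CH:1]=[CH:7]/OC(F)(F)F`, which bears C1 and C7.

Start with what the drawing shows. C3 is the methylene end of partner A, C5 carries a methyl group, and N8 sits between them. In partner B, C1 carries a methyl group and C7 carries the oxygen with its trifluoromethyl group. Two new carbon-carbon bonds must form, C5-C1 and C3-C7.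

The forecaster reasoned, probably mistakenly, that C3 should be the nucleophilic end of the ylide and C5 the electrophilic end; in a simple nitrile ylide the nucleophilic end is usually the nitrile carbon, here C5. It reasoned that the oxygen should make the double bond electron-rich, and that the trifluoromethyl group should weaken that effect. C1 would then be the nucleophilic alkene carbon and would pair with C5, while C7 would pair with C3. The forecaster concluded that C5-C1 should be the shorter bond at the transition state and that C3-C7 should trail it by a noticeable margin.

The height of the barrier came next. The forecaster judged that an ylide of this sort should react readily with alkenes. It also reasoned that a nucleophilic ylide should pair less well with a donor alkene than with an acceptor alkene, and that the methyl group should add a further cost. The barrier was thought to lie somewhat above the least that such ylides need. The forecaster expected two strong new single bonds to pay well for the lost double bond and the ylide. It reasoned that such a step should reach an early transition state with long forming bonds.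

Now for the calculation. The setting, unless another is named: electronic energy, ωB97M-V/def2-TZVP//B3LYP-D3(BJ)/def2-SVP, the gas phase, with a barrier measured from the separated molecules. Going through the methods one by one, on the geometries optimised at B3LYP-D3(BJ)/def2-SVP, the saddle point's and those of the minima on both sides, the barrier in electronic energy above the separated molecules in the gas phase comes to 4.6 kcal/mol at B3LYP-D3(BJ)/def2-SVP, 11.7 kcal/mol at B3LYP/6-31G(d), 6.6 kcal/mol at PBE0-D3(BJ)/def2-TZVP, 10.1 kcal/mol at ωB97X-D/def2-TZVP and 8.4 kcal/mol at ωB97M-V/def2-TZVP. The blind forecast of 10.0 kcal/mol for the barrier in electronic energy above the separated molecules at ωB97M-V/def2-TZVP//B3LYP-D3(BJ)/def2-SVP in the gas phase was 1.6 kcal/mol too high, which counts as a hit. Over the whole step the calculation has a -79.1 kcal/mol reaction energy at ωB97M-V/def2-TZVP//B3LYP-D3(BJ)/def2-SVP in the gas phase, in electronic energy, between the separate, relaxed molecules of the two sides. Splitting the climb into its parts, the 12.0 kcal/mol of electronic energy to distort partner A, the 7.3 kcal/mol of electronic energy to distort partner B and the electronic interaction energy of -14.7 kcal/mol between them add up to the barrier of 4.6 kcal/mol in electronic energy above the separated molecules at B3LYP-D3(BJ)/def2-SVP in the gas phase.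

Next comes the geometry of the saddle point. The optimised structure has a C5-C1 distance of 2.36 Å at the transition state. The forecast of 2.20 Å for C5-C1 was 0.16 Å too short. The second new bond appears in that structure as a C3-C7 distance of 2.51 Å. The forecast of 2.45 Å for C3-C7 was 0.06 Å too short, which counts as a hit. For scale, set beside these stand a C5-C1 distance of 1.53 Å at the product end of the path and a C3-C7 distance of 1.54 Å.

The last question is how far the bonds have come. By bond order is meant the Wiberg bond order in the IAO basis, by charge the IAO charge, at B3LYP-D3(BJ)/def2-SVP. The saddle point carries a C5-C1 bond order of 0.25 at the transition state and a C3-C7 bond order of 0.24. The same structure has a C1-C7 bond order of 1.63 and a C3-N8 bond order of 1.43. The path has a single stage, and along the path C5-C1 and C3-C7 change together. On average the two forming bonds stand at 24% of their change in bond order at the transition state. The blind forecast that the transition state would be early holds: the saddle point is early.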